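`O=[C:2]1[CH2:7][C:9](c2ccccc2F)=[C:1](C(F)(F)F)[CH2:8][O:4]1`

The ring carbon C1 carries a trifluoromethyl group, and its doubly bonded neighbour C9 carries a phenyl ring with fluorine ortho to the point of attachment. Two methylene groups flank this pair: C7 joins C9 to the carbonyl carbon C2, and C8 joins C1 to the ring oxygen O4, which is bonded to C2 and closes a six-membered ring. The step under study is `O=[C:2]1[CH2:7][C:9](c2ccccc2F)=[C:1](C(F)(F)F)[CH2:8][O:4]1>>O=[C:2]=[O:4].Fc1ccccc1[C:9](=[CH2:7])[C:1](C(F)(F)F)=[CH2:8]`. As drawn, from left to right, this step is a retro-hetero-Diels-Alder loss of carbon dioxide from a 3,6-dihydro-2-pyranone to a diene.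

Two bonds break, C7-C2 and C8-O4, and the ring opens. C7-C9 rises to a double bond, C1-C8 rises to a double bond, and C9-C1 drops to a single bond. O4-C2 rises to a double bond in the carbon dioxide that leaves.

The saddle point and the minima on both sides were optimised at B3LYP-D3(BJ)/def2-SVP in the gas phase, and M06-2X/6-311+G(d,p) and ωB97X-D/6-311+G(d,p) enter as single points on those structures. How high is the saddle point above the reactant at each level, and how far does the figure differ between levels? Throughout, energies are given in electronic energy at B3LYP-D3(BJ)/def2-SVP in the gas phase, unless something else is named, and a barrier is counted from the reactant at its lowest located minimum.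

Taking the single-point levels in the order named, in electronic energy in the gas phase, the change from B3LYP-D3(BJ)/def2-SVP to M06-2X/6-311+G(d,p)//B3LYP-D3(BJ)/def2-SVP raises the barrier, counted from the reactant at its lowest located minimum, by 6.3 kcal/mol. For the remaining level, in electronic energy in the gas phase, the change from B3LYP-D3(BJ)/def2-SVP to ωB97X-D/6-311+G(d,p)//B3LYP-D3(BJ)/def2-SVP raises the barrier, counted from the reactant at its lowest located minimum, by 4.1 kcal/mol. As barriers, keeping the structures of the saddle point and of the minima on both sides as B3LYP-D3(BJ)/def2-SVP gave them, the barrier in electronic energy above the reactant at its lowest located minimum in the gas phase is 40.3 kcal/mol at B3LYP-D3(BJ)/def2-SVP, 46.6 kcal/mol at M06-2X/6-311+G(d,p) and 44.4 kcal/mol at ωB97X-D/6-311+G(d,p).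

What energy separates the reactant from carbon dioxide and the diene `C=C(C(=C)C(F)(F)F)c1ccccc1F`? The step carries a 3.9 kcal/mol reaction energy in electronic energy between the separate, relaxed molecules of the two sides at B3LYP-D3(BJ)/def2-SVP in the gas phase. The single points give a 1.8 kcal/mol reaction energy in electronic energy between the separate, relaxed molecules of the two sides at M06-2X/6-311+G(d,p)//B3LYP-D3(BJ)/def2-SVP in the gas phase and a 1.1 kcal/mol reaction energy in electronic energy between the separate, relaxed molecules of the two sides at ωB97X-D/6-311+G(d,p)//B3LYP-D3(BJ)/def2-SVP in the gas phase.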